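On seeing the structures, the forecaster thought of a cycloaddition in which a three-atom unit meets a two-atom unit. To name the players: partner A is `CC(C)(C)OC(=O)[CH:8]=[N+:7]=[N-:1]`, which bears N1, N7 and C8, and partner B is `[CH:5]#[C:4]Cl`, which bears C4 and C5. In the drawing the reaction is `CC(C)(C)OC(=O)[CH:8]=[N+:7]=[N-:1].Cl[C:4]#[CH:5]>>CC(C)(C)OC(=O)[C@H:8]1[N:7]=[N:1][CH:5]=[C:4]1Cl`. The bond C8-C4 forms, the bond N1-C5 forms, and the product holds a ring of five atoms with the chlorine on C4 and the ester group on C8.

Which end of the three-atom unit would reach across more readily? The forecaster reasoned that C8 is the nucleophilic end of partner A. It reasoned that the ester group would take away some of that nucleophilic character. The forecaster thought that the chlorine polarises the alkyne toward an electrophilic C4, and it thought that the chlorine would also steady negative charge gathering on C5. The terminal nitrogen N1 was thought to be a weak nucleophile, and C5 was expected to be the less activated carbon of partner B. From this the forecaster expected C8-C4 to be clearly shorter than N1-C5 at the saddle point.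

How high would the climb be? The forecaster judged the alkyne to be a rather unactivated partner. It reasoned that the ester group would also draw electron density out of partner A. The barrier was therefore expected to be neither small nor forbidding when counted from the encounter complex.

Where on the path would the saddle point lie? The forecaster pictured forming bonds that are long against those of the product, and it pictured an alkyne with little bending. It expected a strongly energy-releasing ring closure, and it concluded that the transition state should come early.

Now the calculation, beginning with geometry. The reacting atoms form a ring of five atoms at the saddle point, with the ester carbonyl group in the s-trans arrangement relative to the C8-N7 double bond, and the path has a single stage. For the carbon-carbon contact the optimised structure has a C8-C4 distance of 2.25 Å at the transition state. On this length, the forecast of 2.22 Å for C8-C4 is 0.03 Å shorter than the calculated value and counts as a hit. At the other end of the path the same pair of atoms stands at a C8-C4 distance of 1.49 Å at the product end of the path.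

What of the nitrogen-carbon contact? The saddle point shows an N1-C5 distance of 2.27 Å at the transition state. The forecast of 2.52 Å for N1-C5 is 0.25 Å longer than the calculated value. The closed ring has an N1-C5 distance of 1.42 Å at the product end of the path.

The next question is the height of the climb, and it needs a convention: unless something else is named, an energy here is an electronic energy at ωB97M-V/def2-TZVP on geometries from B3LYP-D3(BJ)/def2-SVP in the gas phase, and a barrier is counted from the complex of the two partners. The climb to the saddle point comes out as a 23.3 kcal/mol barrier in electronic energy above the complex of the two partners at ωB97M-V/def2-TZVP//B3LYP-D3(BJ)/def2-SVP in the gas phase. As to that height, the blind forecast of 15.5 kcal/mol for the barrier in electronic energy above the complex of the two partners at ωB97M-V/def2-TZVP//B3LYP-D3(BJ)/def2-SVP in the gas phase lies 7.8 kcal/mol under the calculated value. Across the whole step the calculation finds a reaction energy of -48.9 kcal/mol in electronic energy between the minima at the two ends of the path at ωB97M-V/def2-TZVP//B3LYP-D3(BJ)/def2-SVP in the gas phase.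

How far have the bonds come at the saddle point? A word on the measures: charges are IAO charges and bond orders are Wiberg bond orders in the IAO basis, at B3LYP-D3(BJ)/def2-SVP. For the two new bonds, the bond order of C8-C4 at the transition state, 0.30, and that of N1-C5, 0.28, are about the same. Among the bonds already present, the computed structure has C4-C5 with a bond order of 2.51 at the transition state and N7-N1 with a bond order of 2.32. Expressed as progress, the two forming bonds have made 27% of their change in bond order on average. Regarding the place of the saddle point on the path, the blind forecast that the transition state would be early holds: the saddle point is early.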